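In `C[C:3](C)([C:5]#[CH:7])[O:9][S@@:1](=O)c1cc(F)cc(F)c1>>C[C:3](C)=[C:5]=[CH:7][S:1](=O)(c1cc(F)cc(F)c1)=[O:9]`, two methyl groups sit on C3, the carbon that also bears the oxygen O9 and the alkyne carbon C5. The step drawn here, read from left to right, is a [2,3] rearrangement of a propargyl sulfinate to an allenyl sulfone. At the other reacting centre, O9 joins C3 to the sulfur S1, which also bears a second oxygen through a double bond and a phenyl ring with fluorine atoms at both meta positions; S1 is drawn with a defined configuration and carries three substituents in this reactant. At the end of the alkyne stands C7, the terminal carbon, with its one hydrogen. The drawn change links the two ends of this chain of atoms. C3-O9 breaks, so O9 remains on the sulfur alone. C7-S1 forms as a new bond, joining the terminal alkyne carbon to the sulfur. C7-C5 drops to a double bond, C5-C3 rises to a double bond, and O9-S1 rises to a double bond. The product is an allene with a sulfone on C7: S1 now bears two doubly bonded oxygens, the aryl ring and C7, and its drawing carries no configuration mark. The geometries come from B3LYP-D3(BJ)/def2-SVP; the barriers, electronic energies in the gas phase, count from the reactant at its lowest located minimum. At B3LYP-D3(BJ)/def2-SVP this step's barrier is 29.9 kcal/mol, at ωB97M-V/def2-TZVP 30.5 kcal/mol: a move by +0.6 kcal/mol. Its class, 85 steps computed alike, has a median of -4.6 kcal/mol for that change, with eight of ten from -6.4 kcal/mol to +0.5 kcal/mol: this step lies over the upper end of that span. The allowance is larger than the size of the class's median move, -4.6 kcal/mol, and carries more weight; for a next step of this class computed alike, add the class's median to its barrier at B3LYP-D3(BJ)/def2-SVP and allow 5.1 kcal/mol either way for the barrier at ωB97M-V/def2-TZVP: eight of ten or more of the counted steps lay inside. If nothing is added, this step's barrier at B3LYP-D3(BJ)/def2-SVP is 0.6 kcal/mol off the one at ωB97M-V/def2-TZVP; the median puts the sum at 25.3 kcal/mol, a distance of 5.2 kcal/mol: outside the allowance; for this one step adding the median widens the miss. None of the 85 steps counted is this step.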